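Notes to self on this step, drawn as `CCC[C:5]#[N+:7][CH2-:8].N#CC[N:9]=[CH2:3]>>CCC[C:5]1=[N:7][CH2:8][N:9](CC#N)[CH2:3]1`. On the left molecule, C5 carries a propyl group and is bonded to N7, which bears the formal positive charge. C8, on the other side of N7, is a methylene end with the formal negative charge and no substituent. On the right molecule, C3 is a methylene end doubly bonded to N9, and N9 carries a cyanomethyl group, whose cyano group stands one methylene away from the reacting atoms.

As drawn, from left to right, this step is a 1,3-dipolar cycloaddition of a nitrile ylide to an imine. Partner A is `[CH2-:8][N+:7]#[C:5]CCC`, which bears C5, N7 and C8, and partner B is `[CH2:3]=[N:9]CC#N`, which bears C3 and N9.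

Reading the labels across the arrow, two bonds form, C5-C3 and C8-N9. C3-N9 drops to a single bond, and C5-N7 drops from a triple to a double bond. The product is a five-membered ring.

Open questions for the saddle point. Do the two new bonds come in evenly? Which partner gives electrons? What does it cost to bend each partner into shape, how high is the barrier, and where does the step end?

Geometry comes first. The saddle point, with a single imaginary frequency of 219i cm-1, has C5-C3 at 2.20 Å and C8-N9 at 2.63 Å at the transition state. For comparison, the finished ring has a C5-C3 distance of 1.52 Å at the product end of the path and a C8-N9 distance of 1.48 Å.

How far has each bond come? By bond order is meant the Wiberg bond order in the IAO basis, by charge the IAO charge, at B3LYP-D3(BJ)/def2-SVP. In the calculation, C5-C3 has covered 30% of the way to its product bond order at the transition state, and C8-N9 has covered 17% of the way to its product bond order. In plain orders, the bond order of C5-C3 at the transition state, 0.32, is larger than that of C8-N9, 0.18. The optimised structure also has a C3-N9 bond order of 1.66 at the transition state and a C8-N7 bond order of 1.53. Over both new bonds, on average the two forming bonds stand at 23% of their change in bond order. This is an early transition state.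

On to the electrons: which way do they go? Partner A has given up 0.23 e of charge at the transition state, and partner B has taken up 0.23 e of charge at the transition state.

Energies need their setting pinned down. The setting, unless another is named: electronic energy, ωB97M-V/def2-TZVP//B3LYP-D3(BJ)/def2-SVP, the gas phase, with a barrier measured from the separated molecules.

Turning to the frontier orbitals, the gap from the HOMO of partner A to the LUMO of partner B at B3LYP-D3(BJ)/def2-SVP, 4.3 eV, is smaller than the gap from the HOMO of partner B to the LUMO of partner A at B3LYP-D3(BJ)/def2-SVP, 7.6 eV.

Now the price of getting both partners into shape. Here the electronic distortion energy of partner A at B3LYP-D3(BJ)/def2-SVP in the gas phase, 8.3 kcal/mol, is larger than that of partner B, 7.1 kcal/mol. Set against that cost is an electronic interaction energy of -18.9 kcal/mol between the two distorted partners at the transition state at B3LYP-D3(BJ)/def2-SVP in the gas phase.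

How high is the climb? The calculation gives a barrier that comes to 0.5 kcal/mol in electronic energy above the separated molecules at ωB97M-V/def2-TZVP//B3LYP-D3(BJ)/def2-SVP in the gas phase. Seen from the pair already in contact, the figure is a barrier that comes to 5.0 kcal/mol in electronic energy above the complex of the two partners at ωB97M-V/def2-TZVP//B3LYP-D3(BJ)/def2-SVP in the gas phase.

And where does the step end? The ring closes with a reaction energy that comes to -71.1 kcal/mol in electronic energy between the separate, relaxed molecules of the two sides at ωB97M-V/def2-TZVP//B3LYP-D3(BJ)/def2-SVP in the gas phase.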